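Which groups sit on the reacting atoms? In the reactant, `C[C:6](=[O:5])[N:9](c1ccc(Cl)cc1)[SiH3:3]`, N9 carries the silyl silicon Si3, the carbonyl carbon C6 and a benzene ring that has a chlorine para to the nitrogen. C6 also bears a methyl group and is drawn with a double bond to O5, and Si3 bears three hydrogens. The molecule is an amide with a silyl group on its nitrogen, neutral as drawn.

What stands on the other side? The product, `C/[C:6]([O:5][SiH3:3])=[N:9]\c1ccc(Cl)cc1`, is a silyl imidate, also neutral as drawn, in which O5 links Si3 to C6.

The step drawn here, read from left to right, is a 1,3-shift of a silyl group from nitrogen to oxygen.

Which bonds are new and which are gone? Si3-O5 is the new bond on the product side. Si3-N9 is lost. N9-C6 rises to a double bond. C6-O5 drops to a single bond.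

How many partners does each reacting atom have? O5 has one partner in the reactant, C6, and two in the product, C6 and Si3. N9 has three partners in the reactant and two in the product, C6 and the chlorinated ring. The fourth partner of Si3 is N9 on the left and O5 on the right.

Only the level of the energy changes: the geometries are those of B3LYP-D3(BJ)/def2-SVP; electronic energies in the gas phase are used throughout; a reaction energy is the difference between the reactant and the product, each at its lowest located minimum.

For this step the calculation gives a reaction energy of 0.6 kcal/mol at B3LYP/def2-SVP and of 2.6 kcal/mol at B3LYP-D3(BJ)/def2-SVP; that is a shift of +2.0 kcal/mol.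

Over 198 counted steps of this class, the shift has its median at +1.9 kcal/mol; +1.0 kcal/mol to +3.6 kcal/mol holds eight of ten; among those counted, this step lies inside that span.

For a further step of this class, add 1.9 kcal/mol to the value at B3LYP/def2-SVP, and the result estimates its reaction energy at B3LYP-D3(BJ)/def2-SVP; the margin is 1.7 kcal/mol (how far the span above reaches from its median); that margin is on the change of level alone.

On this step: 0.6 kcal/mol plus 1.9 kcal/mol gives 2.5 kcal/mol; the value computed at B3LYP-D3(BJ)/def2-SVP is 2.6 kcal/mol; 0.1 kcal/mol apart, inside the margin.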